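Student: How high is the barrier of this step, when I keep seeing several numbers for the one saddle point?

Tutor: Take the reaction as drawn, `c12ccccc2cc(cc1)[C@H](CC[N:1](Cc1ccccc1)C)C.[CH3:3][Br:6]>>C[C@H](c1cc2c(cccc2)cc1)CC[N+:1]([CH3:3])(Cc1ccccc1)C.[Br-:6]`: the bond N1-C3 forms and the bond C3-Br6 breaks. In the substrate N1 carries three carbon groups, a methyl group, a benzyl group and a chain, and bears no charge. In the product N1 carries four carbon groups and a positive charge, and Br6 stands alone as bromide. The step is a displacement of halide from an alkyl halide by a tertiary amine.

There is one saddle point here, and your question splits into two. What kind of energy does a quoted barrier use? And where does its count begin?

To have one number to hold on to, barriers count from the isolated molecules, as gas-phase electronic energy, save where noted. A neural network potential named OrbMol v2 provided the structures and energies. On that convention the step has a barrier that comes to 18.9 kcal/mol in electronic energy above the isolated molecules. The path was traced from a single initial conformer.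

Now take the kind of energy, going from the bare electronic energy on to free energy. The treatment of low modes after Grimme gives each vibration an entropy between that of a harmonic oscillator and that of a free rotor, closer to the rotor the softer the vibration, while zero-point energy and enthalpy stay harmonic. In free energy (298 K and 1 atm, Grimme's treatment of low modes), the barrier from the isolated molecules stands 14.7 kcal/mol above its value in electronic energy. The step then has a barrier that comes to 33.6 kcal/mol in free energy above the separate molecules.

Next comes the zero of the count, which for two partners can be a different one. Counting from the complex of the two partners instead of the separated molecules puts 5.5 kcal/mol on the electronic barrier. The same saddle point then has a barrier that comes to 24.4 kcal/mol in electronic energy above the two partners' complex. Beside it stands a barrier that comes to 27.7 kcal/mol in free energy above the complex of both partners. The potential was trained to match ωB97M-V/def2-TZVPD.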